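`c1ccc([C:1]2=[N:2][C@@H:4](c3cccnc3)[CH2:8]2)cc1>>c1ccc([C:1](/[N:2]=[CH:4]/c2cccnc2)=[CH2:8])cc1`

`FC(F)(F)O[C@H:4]1[CH2:8][C:1](c2ccccc2)=[N:2]1>>FC(F)(F)O/[CH:4]=[N:2]/[C:1](c1ccccc1)=[CH2:8]`

The two reactions shown share their class: either one, taken from left to right as drawn, is a four-electron ring opening of a 1-azetine.

The two structures differ at one place, the group on C4: the 3-pyridyl member carries a pyridine ring, bonded to C4 through a ring carbon with one ring atom between that carbon and the ring nitrogen, and the trifluoromethoxy member carries the trifluoromethoxy group, bonded to C4 through its oxygen. On the left-hand side of each reaction stands a four-membered ring of C1, N2, C4 and C8, with a double bond between C1 and N2. C1 bears a phenyl group, C8 is a methylene carbon, and C4 bears one hydrogen beside the varied group. On the right-hand side of each reaction stands an open chain in the atom sequence C8, C1, N2, C4. In both reactions C8-C4 breaks, which opens the ring. C8-C1 rises to a double bond. N2-C4 rises to a double bond. C1-N2 drops to a single bond. The varied group sits directly on C4 on both sides, and C4 is an atom whose bonds change. On the left-hand side that carbon is a ring member bonded to N2 and C8; on the right-hand side it is the end of the chain, double-bonded to N2.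

The structures of reactants and products were optimised once, in the gas phase, and both media use them; one definition serves both members: right-hand side less left-hand side, taken between the reactant and the product, each at its lowest located minimum; the reaction energies compared are electronic ones, from the single level B3LYP-D3(BJ)/def2-SVP; lower means more negative or less positive, and a lower member is named only where the two differ by more than 1.0 kcal/mol.

Taken in the gas phase, the reaction energy is -7.7 kcal/mol in the 3-pyridyl member's case and -6.8 kcal/mol in the trifluoromethoxy member's: a difference of 0.9 kcal/mol, too close to call.

The reaction energies in a conductor-like polarizable continuum model of toluene are -7.0 kcal/mol (the 3-pyridyl member) and -5.8 kcal/mol (the trifluoromethoxy member); the 3-pyridyl member's reaction energy is the lower of the two, by 1.2 kcal/mol.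

On paper, the trifluoromethoxy member's reaction forwards and the 3-pyridyl member's backwards add up to an exchange, whose energy is the trifluoromethoxy member's reaction energy less the 3-pyridyl member's.

As the medium changes, the 3-pyridyl member's reaction energy shifts by +0.7 kcal/mol, the trifluoromethoxy member's by +1.0 kcal/mol; that takes the difference from +0.9 kcal/mol to +1.2 kcal/mol: a change of 0.3 kcal/mol.

Within the class (313 counted pairs from 264 reactions), one reaction energy shifts by 0.5 kcal/mol and a pair's difference by 0.2 kcal/mol (median sizes); in eight pairs out of ten the difference changes by 0.5 kcal/mol at most; ranking is possible in the gas phase for 232 pairs: in the conductor-like model of toluene the ranking comes out the same in 225, opposite in none, too close to call in 7; this pair was itself counted.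

Looking ahead to the next pair of this class, carry the difference in the gas phase over unchanged; eight times out of ten the difference in the conductor-like model of toluene lies within 0.5 kcal/mol of that; the ranking is kept in 225 of 232 ranked pairs; the 0.2 kcal/mol of a difference compares with 0.5 kcal/mol for a reaction energy on its own: at least double; the 0.5 kcal/mol reflects how the differences scatter, not how accurate the continuum model is.

The rule, applied to this pair, misses by 0.3 kcal/mol, within the 0.5 kcal/mol allowed; no ranking can be given in the gas phase; in the conductor-like model of toluene the 3-pyridyl member is the lower.

How often such an estimate holds was counted on some computed cases of the class; for further cases it may hold less often.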